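Read the drawing first: `COC(OC)/[C:2](=[CH:3]/[CH:7]=[N:4]/C)[O:9][C:6](C)=O>>COC(OC)[C:2](/[CH:3]=[CH:7]\[N:4](C)[C:6](C)=O)=[O:9]`. C6 carries a methyl group and a carbonyl oxygen, and it is bonded to O9. O9 in turn sits on C2, which also bears the dimethoxymethyl group and is double-bonded to C3. Down the chain, C3 is joined to C7, C7 is double-bonded to N4, and N4 carries a methyl group.

The step drawn here, read from left to right, is a 1,5-shift of an acyl group from oxygen to nitrogen.

So N4-C6 forms and O9-C6 breaks. Along the chain, C2-O9 rises to a double bond, C3-C2 drops to a single bond, C7-C3 rises to a double bond and N4-C7 drops to a single bond. The product has C6 on N4 and a ketone at C2, with the dimethoxymethyl group still on C2.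

How hard should that be? The forecaster reasoned that the imine nitrogen was a moderate donor. It judged the ester carbonyl at C6 to be deactivated, which is probably mistaken, since an enol ester is activated compared with an ordinary ester. In the forecaster's view, attack at C6 should therefore cost energy. The forecaster assumed an uncatalysed shift with no base to help. The forecaster reasoned that the departing enol oxygen would spread its charge along the chain, but mistakenly sent it to C2, when resonance puts it on C3 and N4. As for where the step leads, the forecaster argued that a ketone and an amide were stronger groups than an enol ester and an imine. It expected a clearly favorable reaction energy.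

Time for the calculation. What follows is electronic energy at ωB97M-V/def2-TZVP on geometries from B3LYP-D3(BJ)/def2-SVP in the gas phase wherever nothing else is named, with each barrier counted from the reactant at its lowest located minimum.

How high is the climb, then? The calculation finds a barrier in electronic energy above the reactant at its lowest located minimum at ωB97M-V/def2-TZVP//B3LYP-D3(BJ)/def2-SVP in the gas phase that comes to 10.0 kcal/mol. On the height of the climb, the blind forecast of 27.0 kcal/mol for the barrier in electronic energy above the reactant at its lowest located minimum at ωB97M-V/def2-TZVP//B3LYP-D3(BJ)/def2-SVP in the gas phase lies 17.0 kcal/mol over the calculated value.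

The count has a second starting point to note down: the minimum at the reactant end of the path. That zero gives a barrier in electronic energy above the minimum at the reactant end of the path at ωB97M-V/def2-TZVP//B3LYP-D3(BJ)/def2-SVP in the gas phase that comes to 10.0 kcal/mol.

Next I keep the geometries and swap the level. Across the levels, the barrier in electronic energy above the reactant at its lowest located minimum in the gas phase, always with the saddle point and the minima on both sides as optimised at B3LYP-D3(BJ)/def2-SVP, comes to 8.2 kcal/mol at B3LYP-D3(BJ)/def2-SVP, 9.7 kcal/mol at M06-2X/6-311+G(d,p), 10.3 kcal/mol at M06-2X/def2-TZVP, 7.1 kcal/mol at PBE0-D3(BJ)/def2-TZVP and 10.0 kcal/mol at ωB97M-V/def2-TZVP. Now the shifts against the level that made the geometries, one at a time. For the first, in electronic energy in the gas phase, the change from B3LYP-D3(BJ)/def2-SVP to M06-2X/6-311+G(d,p)//B3LYP-D3(BJ)/def2-SVP raises the barrier, counted from the reactant at its lowest located minimum, by 1.5 kcal/mol. For the second, in electronic energy in the gas phase, the change from B3LYP-D3(BJ)/def2-SVP to M06-2X/def2-TZVP//B3LYP-D3(BJ)/def2-SVP raises the barrier, counted from the reactant at its lowest located minimum, by 2.1 kcal/mol. For the third, in electronic energy in the gas phase, the change from B3LYP-D3(BJ)/def2-SVP to PBE0-D3(BJ)/def2-TZVP//B3LYP-D3(BJ)/def2-SVP lowers the barrier, counted from the reactant at its lowest located minimum, by 1.1 kcal/mol.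

Now where the step leads. The step shows a -3.8 kcal/mol reaction energy in electronic energy between the minima at the two ends of the path at ωB97M-V/def2-TZVP//B3LYP-D3(BJ)/def2-SVP in the gas phase. The step carries a -5.0 kcal/mol reaction energy in electronic energy between the minima at the two ends of the path at B3LYP-D3(BJ)/def2-SVP in the gas phase. The step has a -7.5 kcal/mol reaction energy in electronic energy between the separate, relaxed molecules of the two sides at ωB97M-V/def2-TZVP//B3LYP-D3(BJ)/def2-SVP in the gas phase. The blind forecast of -19.0 kcal/mol for the reaction energy in electronic energy between the separate, relaxed molecules of the two sides at ωB97M-V/def2-TZVP//B3LYP-D3(BJ)/def2-SVP in the gas phase lies 11.5 kcal/mol under the calculated value.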